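A: The bonds to make and break stand in `C[C:1]#[N+:3][N-:6][C:7](c1ccc(Cl)cc1)=[C:2](C)[CH3:9]>>C/[CH:1]=[N:3]/[N:6]=[C:7](/c1ccc(Cl)cc1)[C:2](C)=[CH2:9]`: H9-C1 forms and H9-C9 breaks.

B: Where does H9 start, and where does it end up?

A: It starts on C9, a methyl carbon attached to C2, and it ends up on C1, which carries a methyl group of its own. The atoms C9, C2, C7, N6, N3 and C1 make up the chain between the two ends.

B: And the bonds along that chain?

A: As drawn, C9-C2 rises to a double bond, C7-N6 rises to a double bond, and C2-C7 drops to a single bond. N3-C1 is drawn triple on the left and double on the right.

B: As drawn, from left to right, this step is a [1,6] shift of hydrogen from a methyl group, cis to the dipole on the far carbon of the vinyl group, to the nitrile carbon of an N-vinyl nitrile imine, giving an azine. This shift is one of two rival steps of this nitrile imine, and this calculation does not show it to beat the other, ring closure to a 4H-pyrazole.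

A: The saddle point and the minima on both sides were optimised at B3LYP-D3(BJ)/def2-SVP, and each other level here is a single point on those geometries.

B: How high is the barrier for this hydrogen shift, and how far does the number differ from level to level?

A: Take the shifts first. Unless something else is named, barriers are counted from the reactant at its lowest located minimum and given in electronic energy, in the gas phase, at B3LYP-D3(BJ)/def2-SVP. Going from B3LYP-D3(BJ)/def2-SVP to ωB97X-D/def2-SVP//B3LYP-D3(BJ)/def2-SVP, in electronic energy in the gas phase, raises the barrier, counted from the reactant at its lowest located minimum, by 1.2 kcal/mol.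

B: And with the other basis set?

A: Going from B3LYP-D3(BJ)/def2-SVP to ωB97X-D/6-311+G(d,p)//B3LYP-D3(BJ)/def2-SVP, in electronic energy in the gas phase, raises the barrier, counted from the reactant at its lowest located minimum, by 1.6 kcal/mol.

B: What are the barriers themselves, in that same order?

A: The calculation gives a 22.4 kcal/mol barrier at B3LYP-D3(BJ)/def2-SVP in the gas phase, in electronic energy, above the reactant at its lowest located minimum. Next comes a 23.6 kcal/mol barrier at ωB97X-D/def2-SVP//B3LYP-D3(BJ)/def2-SVP in the gas phase, in electronic energy, above the reactant at its lowest located minimum. The third entry is a 24.0 kcal/mol barrier at ωB97X-D/6-311+G(d,p)//B3LYP-D3(BJ)/def2-SVP in the gas phase, in electronic energy, above the reactant at its lowest located minimum.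

B: What about the azine, once the hydrogen has arrived? How does it stand against the nitrile imine?

A: For the whole step there is a -21.1 kcal/mol reaction energy at B3LYP-D3(BJ)/def2-SVP in the gas phase, in electronic energy, between the reactant and the product, each at its lowest located minimum. Next comes a -23.7 kcal/mol reaction energy at ωB97X-D/def2-SVP//B3LYP-D3(BJ)/def2-SVP in the gas phase, in electronic energy, between the reactant and the product, each at its lowest located minimum. The third entry is a -25.5 kcal/mol reaction energy at ωB97X-D/6-311+G(d,p)//B3LYP-D3(BJ)/def2-SVP in the gas phase, in electronic energy, between the reactant and the product, each at its lowest located minimum.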